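One group differs between the two structures: `Fc1c(F)c(F)c(C2C=CCC=C2)c(F)c1F` carries pentafluorophenyl where `COC(=O)c1ccc(C2C=CCC=C2)cc1` carries 4-(methoxycarbonyl)phenyl. The six-membered ring that bears the group is otherwise identical in the two molecules. What has to be known is where the change sits, and the reaction answers that: `Fc1c(F)c(F)c([C@H:4]2[CH:7]=[CH:1][CH2:8][CH:11]=[CH:10]2)c(F)c1F>>Fc1c(F)c(F)c(-[c:4]2[cH:7][cH:1][cH:8][cH:11][cH:10]2)c(F)c1F.[H][H]`. H4-C4 breaks, C8-H8 breaks, and H4-H8 forms, while the ring of six carbons ends as a phenyl ring in `Fc1c(F)c(F)c(-[c:4]2[cH:7][cH:1][cH:8][cH:11][cH:10]2)c(F)c1F`. The group stands on C4, directly on an atom that gives up a bond; C8 lies three ring bonds away from it.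

Three questions stand open. Does a change on C4 alter the height of the barrier at all? Does it touch H4-C4 at the saddle point differently from C8-H8? Does it alter where the step ends?

Before any energy can be weighed, its terms need stating: the level is ωB97M-V/def2-TZVP//B3LYP-D3(BJ)/def2-SVP in the gas phase and the energies are given in electronic energy, unless something else is named; a barrier is counted from the reactant at its lowest located minimum. The barrier question comes first, and in the calculation from the 4-(methoxycarbonyl)phenyl member to the pentafluorophenyl member the barrier in electronic energy above the reactant at its lowest located minimum at ωB97M-V/def2-TZVP//B3LYP-D3(BJ)/def2-SVP in the gas phase goes up by 1.1 kcal/mol, from 48.7 kcal/mol to 49.8 kcal/mol.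

A gap between two barriers tells a sceptic what happened and leaves the saddle points unexamined. To look inside them, a measure of bond change is needed, and the bond orders are of Wiberg's kind, in the IAO basis, at B3LYP-D3(BJ)/def2-SVP.

The bond to test is H4-C4, on the carbon that bears the changed group. Has it run ahead of C8-H8 in the pentafluorophenyl member? At the transition state of the pentafluorophenyl member, H4-C4 and C8-H8 are about equally far along. The same test has to be made on the other structure. H4-C4 and C8-H8 are about equally far along at the transition state of the 4-(methoxycarbonyl)phenyl member.

Then H4-H8, the one bond that forms: how much of its change has it made in each member, and how evenly do the three bonds move? The two members are about the same in the mean share of their change in bond order that the three forming and breaking bonds have made, the share of its change in bond order that H4-H8 has made, the share of its change in bond order that H4-C4 has made, the share of its change in bond order that C8-H8 has made and the synchronicity, all at the transition state. Where does the saddle point stand between the two ends of the step? The transition state is central in both members.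

What remains is the end of the step, once `[H][H]` has left. The reaction energy in electronic energy between the separate, relaxed molecules of the two sides at ωB97M-V/def2-TZVP//B3LYP-D3(BJ)/def2-SVP in the gas phase for the pentafluorophenyl member, -0.5 kcal/mol, is higher than that for the 4-(methoxycarbonyl)phenyl member, -1.7 kcal/mol.

One check is still open: how far does the barrier gap hang on the method? The barrier in electronic energy above the reactant at its lowest located minimum at B3LYP-D3(BJ)/def2-SVP in the gas phase for the 4-(methoxycarbonyl)phenyl member, 45.2 kcal/mol, is lower than that for the pentafluorophenyl member, 46.3 kcal/mol.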